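`O=C1CC[N+:8](=[CH2:7])[N-:2]1.C1CC1[CH:3]=[CH2:6]>>O=C1CC[N:8]2[CH2:7][C@@H:3](C3CC3)[CH2:6][N:2]12`

`O=C1CC[N+:8](=[CH2:7])[N-:2]1.CNC(=O)[CH:3]=[CH2:6]>>CNC(=O)[C@H:3]1[CH2:7][N:8]2CCC(=O)[N:2]2[CH2:6]1`

Read from left to right, both reactions drawn here are of one class: each is a 1,3-dipolar cycloaddition of an azomethine imine to an alkene.

Common to both reactions is the azomethine imine, a five-membered ring built from a carbonyl carbon, two methylene carbons and two adjacent nitrogen atoms. In it N2 is bonded to the carbonyl carbon and carries the formal negative charge; N8 carries the formal positive charge and is double-bonded to the exocyclic methylene carbon C7. The alkene in each case has a methylene end, C6, and a substituted carbon, C3. In both the cyclopropyl member and the methylcarbamoyl member two new bonds form: C7-C3 and N2-C6. C7-N8 drops to a single bond, and C3-C6 drops to a single bond. The one group that is changed sits on C3, an atom that gains a bond. In the cyclopropyl member it is a cyclopropyl group, joined through a ring carbon; in the methylcarbamoyl member it is a methylcarbamoyl group, joined through its carbonyl carbon and with a methyl group on its nitrogen. Each product is a neutral bicycle of two five-membered rings sharing the bond between the two nitrogen atoms. The new ring runs through N8, C7, C3, C6 and N2, and the varied group stands on its C3.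

The geometries come from B3LYP-D3(BJ)/def2-SVP for both levels; a barrier means, for both members, the height above the separated molecules; no lower barrier is named where the two lie within 1.0 kcal/mol; all barriers here are electronic energies in the gas phase. Each member's transition state is the exo one; the endo paths are not compared here. The barriers at B3LYP-D3(BJ)/def2-SVP are 7.6 kcal/mol for the cyclopropyl member and 2.7 kcal/mol for the methylcarbamoyl member; the gap is 4.9 kcal/mol, and the lower barrier is the methylcarbamoyl member's. The cyclopropyl member comes to a barrier of 12.0 kcal/mol at B3LYP-D3(BJ)/def2-TZVP, the methylcarbamoyl member to one of 7.2 kcal/mol; the gap is 4.8 kcal/mol, and the lower barrier is the methylcarbamoyl member's. Between B3LYP-D3(BJ)/def2-SVP and B3LYP-D3(BJ)/def2-TZVP the two barriers move by +4.4 kcal/mol (the cyclopropyl member) and +4.5 kcal/mol (the methylcarbamoyl member); with its sign, as the methylcarbamoyl member's barrier less the cyclopropyl member's, the gap reads -4.9 kcal/mol and then -4.8 kcal/mol: a move of 0.1 kcal/mol. With 105 pairs of 134 reactions of this class counted, the same change of level moves a barrier by 4.7 kcal/mol in the median and a pair's gap by 0.4 kcal/mol, sizes without sign; eight of ten gaps move by 0.8 kcal/mol or less; the order that is called at B3LYP-D3(BJ)/def2-SVP, in 79 pairs, stands at B3LYP-D3(BJ)/def2-TZVP in 71, is turned round in 1 and is too close to call in 7; this pair is one of those counted. If a further pair of this class is in question, take the gap at B3LYP-D3(BJ)/def2-SVP as the estimate of the gap at B3LYP-D3(BJ)/def2-TZVP, usually to within 0.8 kcal/mol; the barriers themselves move at least twice as far: 4.7 kcal/mol in the median against 0.4 kcal/mol; the 0.8 kcal/mol comes from the spread of the gaps' moves and says nothing of the error of either level. Worked on this pair: a move of 0.1 kcal/mol, within the allowance of 0.8 kcal/mol; the methylcarbamoyl member has the lower barrier at B3LYP-D3(BJ)/def2-SVP and at B3LYP-D3(BJ)/def2-TZVP alike: the order holds.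

How often such an estimate holds was counted on some computed cases of the class; for further cases it may hold less often.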